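`C[Si:6](C)(C)[N:5](c1ccc(Cl)cc1)[CH:1]=[O:2]`

Si6-O2 has to be made and Si6-N5 has to be broken, and both bonds sit on the one silicon: `C[Si:6](C)(C)[N:5](c1ccc(Cl)cc1)[CH:1]=[O:2]>>C[Si:6](C)(C)[O:2]/[CH:1]=[N:5]/c1ccc(Cl)cc1`. As drawn, from left to right, this step is a 1,3-shift of a silyl group from nitrogen to oxygen.

The reactant, `C[Si:6](C)(C)[N:5]([CH:1]=[O:2])c1ccc(Cl)cc1`, is a formamide with no hydrogen on nitrogen. N5 carries three groups: the trimethylsilyl group through Si6, the formyl carbon C1, and a para-chlorophenyl ring. Si6 carries three methyl groups besides N5. C1 carries one hydrogen, a single bond to N5 and a double bond to O2. O2 has C1 as its one neighbour. Worth keeping in view: the reacting atoms are drawn as an open chain, Si6 on N5, N5 on C1, C1 on O2, and the silyl group ends up at the other end of that chain. Reactant and product are isomers, with the same atoms in both.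

Two more bonds change along with the two at silicon. N5-C1 rises to a double bond, and C1-O2 drops to a single bond. The rest stays as drawn: the methyl groups remain on Si6, the hydrogen remains on C1, and the ring remains on N5, with its chlorine para to the ring carbon bonded to N5.

The product, `C[Si:6](C)(C)[O:2]/[CH:1]=[N:5]/c1ccc(Cl)cc1`, is a silyl imidate. New in it are the Si6-O2 bond and the double bond between C1 and N5. O2 now bears Si6 and C1, and N5 bears C1 and the ring. The double bond is drawn E, with O2 and the ring on opposite sides.

The geometries come from B3LYP-D3(BJ)/def2-SVP; the barriers, electronic energies in the gas phase, count from the reactant at its lowest located minimum. From B3LYP/def2-SVP to B3LYP-D3(BJ)/def2-SVP this step's barrier goes from 19.0 kcal/mol to 20.5 kcal/mol: by +1.5 kcal/mol. Its class, 77 steps computed alike, has a median of +1.0 kcal/mol for that change, with eight of ten from +0.5 kcal/mol to +1.5 kcal/mol: this step lies at the upper edge of that span. What to allow for on a next step of this class computed alike: 0.5 kcal/mol around the barrier at B3LYP/def2-SVP with the class's median added, as in eight of ten or more of these steps. Held against this step: the sum, 20.0 kcal/mol, lies 0.5 kcal/mol from the barrier at B3LYP-D3(BJ)/def2-SVP, 20.5 kcal/mol: inside the allowance.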